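Does one new bond carry this step, or do two bonds share the work at the saddle point? Here is what we have on the board: `CC(C)/[CH:6]=[S+:4]/[O-:7].FC(F)(F)C[C:5]#[CH:3]>>CC(C)[C@H:6]1[S:4][O:7][CH:3]=[C:5]1CC(F)(F)F`. The step drawn here, read from left to right, is a 1,3-dipolar cycloaddition of a sulfine (a thiocarbonyl oxide) to an alkyne. This sulfine has two forms, and this step starts from the one with the larger group on carbon across from the oxygen; its barrier and reaction energy count from that form alone.

Let us read the structures slowly. On the left, partner A is `CC(C)/[CH:6]=[S+:4]/[O-:7]`, which bears S4, C6 and O7, and partner B is `[CH:3]#[C:5]CC(F)(F)F`, which bears C3 and C5. In partner A, C6 carries the isopropyl group and one hydrogen, and it is double-bonded to S4, which holds O7. Partner B ends in C3, a carbon with one hydrogen, triple-bonded to C5, and C5 carries a methylene end with the trifluoromethyl group attached. Two bonds form, C6-C5 and O7-C3, and as drawn the atoms C6, S4, O7, C3 and C5 close into a ring of five atoms. C6-S4 drops to a single bond. C5-C3 is drawn triple on the left and double on the right.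

What do the two new bonds look like at the saddle point? The optimised structure has 2.29 Å for C6-C5 and 2.09 Å for O7-C3 at the transition state. In the product we find C6-C5 at 1.52 Å at the product end of the path and O7-C3 at 1.35 Å.

One convention for what comes next: by bond order is meant the Wiberg bond order in the IAO basis, by charge the IAO charge, at B3LYP-D3(BJ)/def2-SVP. Which new bond has come further? The bond order of C6-C5 at the transition state, 0.31, and that of O7-C3, 0.33, are about the same, and on average the two forming bonds stand at 30% of their change in bond order at the transition state. At the transition state, C6-C5 and O7-C3 are about equally far along.

Where do the two drawn multiple bonds stand at that point? The calculation has a bond order of 1.36 for C6-S4 at the transition state and a bond order of 2.48 for C5-C3. Does either partner hand charge to the other? This structure carries a net charge of 0.00 e on partner A at the transition state and a net charge of 0.00 e on partner B at the transition state.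

How does the path run, and where on it does this point lie? Along the path the bonds change in one stage, and this is an early transition state.

How high is the climb? Energies are given in electronic energy at PBE0-D3(BJ)/def2-TZVP//B3LYP-D3(BJ)/def2-SVP in the gas phase and a barrier is counted from the separated molecules, unless something else is named. For this step the calculation gives a barrier of 18.9 kcal/mol at PBE0-D3(BJ)/def2-TZVP//B3LYP-D3(BJ)/def2-SVP in the gas phase, in electronic energy, above the separated molecules. And where does the step end? We arrive at a reaction energy of -56.2 kcal/mol at PBE0-D3(BJ)/def2-TZVP//B3LYP-D3(BJ)/def2-SVP in the gas phase, in electronic energy, between the separate, relaxed molecules of the two sides. This step's reaction energy is better taken from ωB97M-V/def2-TZVP, which on the same geometries gives -54.2 kcal/mol.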